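`C[C:4](O)([OH:8])[C:5](C)(C)[O:6]O`

On the left of the arrow, C4 carries a methyl group and two hydroxyl groups, one of them through O8, and its neighbour C5 carries two methyl groups and a hydroperoxy group bound through O6: `C[C:4](O)([OH:8])[C:5](C)(C)[O:6]O>>C[C:4](O)([O:6]O)[C:5](C)(C)[OH:8]`. What changes in this step is this: two carbon-oxygen bonds form and two carbon-oxygen bonds break; the class of this step holds steps that start from one molecule, taken from two public data sets and computed anew, that share one pattern of such changes with it. The sorting looks at the changing bonds and at which of them share an atom, at nothing beyond in the molecule; the members hold up to 9 non-hydrogen atoms. The reactant is acyclic and neutral, and every carbon in it is saturated. C4 is the carbon of a geminal diol, and C5 is a tertiary carbon, bonded to three other carbons and to O6. O6 is bonded to a further oxygen that ends in hydrogen, and O8 bears one hydrogen. In this step C4-O8 breaks and C5-O6 breaks, while C4-O6 forms and C5-O8 forms. The two oxygens trade carbons: O8 passes from C4 to C5, and O6 passes from C5 to C4. At the saddle point the reacting atoms C4, C5, O6 and O8 form a ring of four atoms. The product `C[C:5](C)([OH:8])[C:4](C)(O)[O:6]O` has the hydroperoxy group on C4, with the methyl group and the remaining hydroxyl group, and the hydroxyl group of O8 on C5. Geometries from B3LYP-D3(BJ)/def2-SVP; on them electronic energies in the gas phase, barriers from the minimum at the reactant end of the path. At B3LYP-D3(BJ)/def2-SVP this step's barrier is 67.7 kcal/mol, at ωB97M-V/def2-TZVP 69.7 kcal/mol: a move by +2.0 kcal/mol. In its class, 127 steps computed alike, the same change comes to +3.4 kcal/mol in the median and to between +0.9 kcal/mol and +5.3 kcal/mol in eight of ten: this step lies inside that span. For a next step of this class computed alike, add the class's median to its barrier at B3LYP-D3(BJ)/def2-SVP and allow 2.5 kcal/mol either way for the barrier at ωB97M-V/def2-TZVP: it held in eight of ten or more of these steps. With nothing added this step's barriers at B3LYP-D3(BJ)/def2-SVP and at ωB97M-V/def2-TZVP lie 2.0 kcal/mol apart; the sum with the median, 71.1 kcal/mol, is 1.4 kcal/mol off, within the allowance. This step is itself among the 127 steps counted.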